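Two bonds have to be made in `C/[N+:3]([O-:7])=[CH:9]/c1cccc(Cl)c1.FC(F)[C:1]#[CH:4]>>C[N:3]1[O:7][C:1](C(F)F)=[CH:4][C@H:9]1c1cccc(Cl)c1`: C9-C4 and O7-C1. The drawing shows no bond broken outright. Instead, C9-N3 drops to a single bond, and C4-C1, drawn triple on the left, stands double in the product. On the left, N3 carries a formal positive charge and the methyl group, O7 carries a formal negative charge, and C9 bears the chlorophenyl ring. In the second molecule, C1 bears the difluoromethyl group and C4 its hydrogen. On the right, N3, O7, C1, C4 and C9 make up a five-membered ring. As drawn, from left to right, this step is a 1,3-dipolar cycloaddition of a nitrone to an alkyne.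

The saddle point and the minima on both sides were optimised at B3LYP-D3(BJ)/def2-SVP. In the calculation, the reacting atoms at the saddle point form a ring of five atoms. The levels B3LYP-D3(BJ)/def2-TZVP, PBE0-D3(BJ)/def2-TZVP and M06-2X/6-311+G(d,p) enter as single points on those geometries. How high is the barrier at each level, and what does each change of level do to it? Unless something else is named, an energy here is an electronic energy at B3LYP-D3(BJ)/def2-SVP in the gas phase and a barrier is counted from the separated molecules.

Begin with the level that keeps the functional of the geometry's own level and changes the basis set. With B3LYP-D3(BJ)/def2-SVP as the reference, B3LYP-D3(BJ)/def2-TZVP//B3LYP-D3(BJ)/def2-SVP gives a barrier, counted from the separated molecules, that is 5.0 kcal/mol higher, in electronic energy in the gas phase. The next level changes the functional and keeps that basis set. With B3LYP-D3(BJ)/def2-SVP as the reference, PBE0-D3(BJ)/def2-TZVP//B3LYP-D3(BJ)/def2-SVP gives a barrier, counted from the separated molecules, that is 2.9 kcal/mol higher, in electronic energy in the gas phase. The remaining level has a functional and a basis set of its own. With B3LYP-D3(BJ)/def2-SVP as the reference, M06-2X/6-311+G(d,p)//B3LYP-D3(BJ)/def2-SVP gives a barrier, counted from the separated molecules, that is 3.5 kcal/mol higher, in electronic energy in the gas phase.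

Now the barriers themselves, in the same order. The reference is a barrier of 7.6 kcal/mol above the separated molecules, in electronic energy at B3LYP-D3(BJ)/def2-SVP in the gas phase. Next stands a barrier of 12.6 kcal/mol above the separated molecules, in electronic energy at B3LYP-D3(BJ)/def2-TZVP//B3LYP-D3(BJ)/def2-SVP in the gas phase. Then comes a barrier of 10.5 kcal/mol above the separated molecules, in electronic energy at PBE0-D3(BJ)/def2-TZVP//B3LYP-D3(BJ)/def2-SVP in the gas phase. The remaining entry is a barrier of 11.1 kcal/mol above the separated molecules, in electronic energy at M06-2X/6-311+G(d,p)//B3LYP-D3(BJ)/def2-SVP in the gas phase.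

What of the product end of the step, with its new five-membered ring? The reference there is a -47.4 kcal/mol reaction energy between the separate, relaxed molecules of the two sides, in electronic energy at B3LYP-D3(BJ)/def2-SVP in the gas phase. Next stands a -40.1 kcal/mol reaction energy between the separate, relaxed molecules of the two sides, in electronic energy at B3LYP-D3(BJ)/def2-TZVP//B3LYP-D3(BJ)/def2-SVP in the gas phase. Then comes a -49.5 kcal/mol reaction energy between the separate, relaxed molecules of the two sides, in electronic energy at PBE0-D3(BJ)/def2-TZVP//B3LYP-D3(BJ)/def2-SVP in the gas phase. The remaining entry is a -48.3 kcal/mol reaction energy between the separate, relaxed molecules of the two sides, in electronic energy at M06-2X/6-311+G(d,p)//B3LYP-D3(BJ)/def2-SVP in the gas phase.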